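In `O[CH:4]=[CH2:2].[H]/N=C(/N)[CH:1]=O>>[H]/N=C(/N)[C:1](=O)[CH2:2][CH2:4]O`, a hydroxyl group sits on C4 of the alkene, C2 is the unsubstituted methylene end of that alkene, and C1 carries H1, a carbonyl oxygen and the central carbon of an amidine. The bonds that change in this step: a carbon-carbon bond forms, a carbon-hydrogen bond forms, a carbon-hydrogen bond breaks and a carbon-carbon double bond becomes a single bond; the members of its class, steps that start from two molecules, drawn from a public data set and recomputed here, share this pattern. For the class it counts which bonds change and which of them share an atom, nothing else in the molecules; no member has more than 10 non-hydrogen atoms. The alkene is ethenol, and its carbon-carbon double bond joins C4 to C2. The other molecule is an aldehyde: H1 stands on the carbonyl carbon C1, whose neighbour, the amidine carbon, bears an amino group and an imine nitrogen. The C2-C1 bond forms between the methylene end of the alkene and the aldehyde carbon. The C1-H1 bond breaks, and the C4-H1 bond forms at the carbon bearing the hydroxyl group. C4-C2 drops to a single bond. At the saddle point, C1, C2, C4 and H1 make up a ring of four atoms. All the atoms of both molecules end up in one open-chain product, in which C1 is a ketone carbon bonded to C2, and C4 is a methylene carbon bearing the hydroxyl group, with the former H1 as one of its two hydrogens. Both barriers are electronic energies in the gas phase, counted from the separated molecules, on geometries from B3LYP-D3(BJ)/def2-SVP. From M06-2X/def2-TZVP to ωB97M-V/def2-TZVP this step's barrier goes from 47.3 kcal/mol to 47.4 kcal/mol: by +0.1 kcal/mol. The class's own record, 86 steps computed alike: a median move of -0.3 kcal/mol, eight of ten from -1.8 kcal/mol to +0.8 kcal/mol: this step lies inside that span. A small median move, -0.3 kcal/mol: the allowance is what to mind; for a next step computed alike expect the barrier at ωB97M-V/def2-TZVP within 1.5 kcal/mol of its barrier at M06-2X/def2-TZVP plus the class's median: of the steps counted, eight of ten or more bear that out. Taken as it is, this step's barrier at M06-2X/def2-TZVP misses the one at ωB97M-V/def2-TZVP by 0.1 kcal/mol; the sum with the median, 47.0 kcal/mol, is 0.4 kcal/mol off, within the allowance; here the barrier at M06-2X/def2-TZVP taken as it is lies nearer than the sum. This step belongs to the 86 steps counted.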